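`C[C:8]1=[C:5](C)[C@@H:1](Cl)[C:3]1=O`

Start with what you can read off the drawing. You have a four-membered ring of carbon atoms: C1, C3, C8 and C5. C1 is the saturated corner, and it carries a chlorine and a hydrogen. One ring neighbour of C1 is C3, the carbonyl carbon with its oxygen. The other ring neighbour is C5, which carries a methyl group and is joined by the ring double bond to C8. C8 carries a second methyl group and closes the ring through its single bond to C3. So C3-C1 joins the carbonyl carbon to the chlorine-bearing carbon.

Now the step itself, as drawn: `C[C:8]1=[C:5](C)[C@@H:1](Cl)[C:3]1=O>>C[C:8](/[C:5](C)=[CH:1]/Cl)=[C:3]=O`

The step drawn here, read from left to right, is an electrocyclic ring opening of a cyclobutenone to a vinylketene.

Which bonds change? Compare the two sides of the arrow. C3-C1 breaks, and that is the one bond lost from the ring. C3-C8 rises to a double bond, so C3 ends up with double bonds to both C8 and the oxygen. C5-C1 rises to a double bond as well, and C8-C5 drops to a single bond. No new bond joins two atoms that were apart: C1, C5, C8 and C3 remain linked as an open chain.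

What would you forecast from these structures alone? The forecaster reasoned that the two methyl groups and a chlorine rotating outward would reduce the barrier. The forecaster thought that opening the ring and gaining a conjugated product should make the step exothermic, and that this would place the transition state early. The forecaster pictured the breaking of the ring bond and the rotation of the end groups as passing through one saddle, so it expected a path in one stage.

Now to the path. You need the conventions for what comes next: the level is B3LYP-D3(BJ)/def2-SVP in the gas phase and the energies are given in electronic energy, unless something else is named; a barrier is counted from the minimum at the reactant end of the path. The charges are IAO charges and the bond orders are of Wiberg's kind, in the IAO basis.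

The bond to watch along the whole way is C3-C1, the one that breaks. How far apart do its two carbons stand near the start of the stretch in which the bonds change? At 3% of the stretch of the path in which the bonds change the electronic energy at B3LYP-D3(BJ)/def2-SVP in the gas phase is 9.2 kcal/mol above the minimum at the reactant end of the path, with C3-C1 at 1.63 Å (bond order 0.85).

Now move up to the top of the climb. Where on the path does the saddle lie? The transition state comes at 63% of the stretch of the path in which the bonds change. And how high is it? The calculation gives a barrier in electronic energy above the minimum at the reactant end of the path at B3LYP-D3(BJ)/def2-SVP in the gas phase that comes to 25.4 kcal/mol. Beside it stands a barrier in electronic energy above the minimum at the reactant end of the path at ωB97M-V/def2-TZVP//B3LYP-D3(BJ)/def2-SVP in the gas phase that comes to 28.7 kcal/mol. The blind forecast of 26.0 kcal/mol for the barrier in electronic energy above the minimum at the reactant end of the path at B3LYP-D3(BJ)/def2-SVP in the gas phase was 0.6 kcal/mol too high, which counts as a hit.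

Back to the ring bond. Where along the path does it pass the middle of its change? C3-C1 is half changed at 58% of the stretch of the path in which the bonds change. On where the saddle sits, the blind forecast that the transition state would be early does not hold: judged by how far the bond changes have come, the transition state is late. As for the course of the path, the forecast that the path would run in one stage holds: along the path the bonds change in one stage.

Now cross to the far side of the saddle and look at the same two carbons once more. How far apart are they near the close of the stretch? At 96% of the stretch of the path in which the bonds change the electronic energy at B3LYP-D3(BJ)/def2-SVP in the gas phase is 16.4 kcal/mol above the minimum at the reactant end of the path, with C3-C1 at 2.51 Å (bond order 0.10). At 96% of that stretch the path is not yet at its end: the energy there lies 10.6 kcal/mol above the minimum at the product end of the path. The step has a reaction energy in electronic energy between the minima at the two ends of the path at B3LYP-D3(BJ)/def2-SVP in the gas phase that comes to 5.8 kcal/mol. At this level the step runs uphill between those minima, so the forecast that it would be exothermic does not hold.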